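`FC(F)(F)c1ccc([N:7]=[N+:3]=[N-:2])cc1.C[C:9]#[C:8]CO`

Bonds to make: N7-C9 forms and N2-C8 forms, and nothing in the drawn skeleton breaks. N7-N3, N3-N2 and C9-C8 stay as links between the same atoms and go down in bond order. No hydrogen moves. Five atoms, three from one molecule and two from the other, end up closed in one ring.

The azide is `FC(F)(F)c1ccc([N:7]=[N+:3]=[N-:2])cc1`. Its three nitrogens form a chain: N7 is attached to the benzene ring, N3 is the middle atom with the formal positive charge, and N2 is the terminal atom with the formal negative charge. The benzene ring carries a trifluoromethyl group para to N7, so an aryl group stands directly on one reacting nitrogen, while N2 has no substituent.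

The alkyne is `C[C:9]#[C:8]CO`, a chain of four carbons with a hydroxyl group at one end. C9 and C8 are the two alkyne carbons. C9 carries a methyl group and C8 carries a hydroxymethyl group, so the alkyne is internal and both of its carbons are substituted. Its two ends differ by these groups.

The product is the triazole `C[c:9]1[n:7](-c2ccc(C(F)(F)F)cc2)[n:3][n:2][c:8]1CO`. Going round the ring, the atoms are N7, N3, N2, C8 and C9. It is neutral as drawn, with the formal charges of the azide gone. The aryl group stays on N7, with the trifluoromethyl group still para to N7 on the benzene ring. The methyl group stays on C9, so methyl and aryl stand on neighbouring ring atoms. The hydroxymethyl group stays on C8, next to N2, and its hydroxyl group is unchanged. N3 and N2 carry no substituent in the ring.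

A card of this reaction's class is counted over 56 reactions that we have computed ourselves, each with a path that joins its two ends; each is, as drawn, a 1,3-dipolar cycloaddition of an azide to an alkyne; all of them pair an azide with an internal alkyne or ethyne. A barrier counts from the separated molecules; all energies are electronic, at ωB97M-V/def2-TZVP//B3LYP-D3(BJ)/def2-SVP in the gas phase. The card's median barrier is 20.0 kcal/mol, and eight of ten of its barriers lie between 15.1 kcal/mol and 21.6 kcal/mol. Tried on its own members, each left out in turn, the median of the others misses the calculated barrier by 2.0 kcal/mol on the mean; 75% of these estimates lie within two kcal/mol. For this reaction the estimate, the median of the other members, is 20.0 kcal/mol. Its calculated barrier is 19.3 kcal/mol. This barrier lies inside the span in which eight of ten of the card's barriers lie. At 0.7 kcal/mol too high, the estimate's miss is smaller than the card's mean error of 2.0 kcal/mol. At the saddle point, N7-C9: between 2.15 Å and 2.30 Å in eight of ten of the card's reactions, 2.23 Å by the card's estimate, 2.33 Å in the calculation; N2-C8: between 2.12 Å and 2.25 Å in eight of ten of the card's reactions, 2.16 Å by the card's estimate, 2.08 Å in the calculation. As judged by how far its bonds have changed, the saddle point is early.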